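Two bonds have to be made and none has to be broken outright in `C/[N+:9]([O-:7])=[CH:3]/c1cccs1.COB(OC)[C:6]#[CH:1]>>COB(OC)[C:6]1=[CH:1][O:7][N:9](C)[C@@H:3]1c1cccs1`: C3-C6 and O7-C1 are the new ones.

The step drawn here, read from left to right, is a 1,3-dipolar cycloaddition of a nitrone to an alkyne.

In the nitrone, N9 carries a methyl group and a formal positive charge. O7 sits on N9 and has the formal negative charge, and N9 is doubly bonded to C3. C3 holds a hydrogen and a thienyl ring. In the alkyne, C6 carries the boron atom with its two methoxy groups, and C1 is the terminal carbon with its hydrogen. The drawing fixes which end meets which: C3 is joined to C6, the carbon that bears boron, and O7 is joined to C1, the carbon that bears hydrogen.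

A ring of five atoms closes, running C1, C6, C3, N9, O7. C3-N9 drops to a single bond. C6-C1, a triple bond in the alkyne, is drawn as a double bond in the ring. C3 now carries N9, C6, the thienyl ring and its hydrogen, while N9 keeps its methyl group. N9 and O7 carry no formal charge in the ring.

Two conventions are needed for the path. Barriers are counted from the complex of the two partners; unless something else is named they are given in electronic energy, in the gas phase, at B3LYP-D3(BJ)/def2-SVP. Alongside this, bond orders are Wiberg bond orders in the IAO basis and charges are IAO charges.

Look at the pairs C3 and C6, and O7 and C1: at 1% of the stretch of the path in which the bonds change the electronic energy at B3LYP-D3(BJ)/def2-SVP in the gas phase is 7.1 kcal/mol above the complex of the two partners, with C3-C6 at 2.74 Å (bond order 0.04), O7-C1 at 2.37 Å (0.09).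

At the transition state the reacting atoms C1, C6, C3, N9 and O7 form a ring of five atoms. Where does this transition state lie?

The transition state lies at 39% of the stretch of the path in which the bonds change. The two forming bonds have made 37% of their change in bond order at the transition state, on average: by that measure (under 40% early, over 60% late) it is early; where it lies on the way, in per cent of the stretch, is another measure. Along the path the bonds change in one stage.

How high is the saddle point above the two partners?

The calculation arrives at a barrier in electronic energy above the complex of the two partners at B3LYP-D3(BJ)/def2-SVP in the gas phase that comes to 19.1 kcal/mol. Beside it stands a barrier in electronic energy above the complex of the two partners at ωB97M-V/def2-TZVP//B3LYP-D3(BJ)/def2-SVP in the gas phase that comes to 20.5 kcal/mol.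

Where do C3-C6 and O7-C1 stand near the close of the stretch?

At 98% of the stretch of the path in which the bonds change the electronic energy at B3LYP-D3(BJ)/def2-SVP in the gas phase is 18.7 kcal/mol below the complex of the two partners, with C3-C6 at 1.55 Å (bond order 0.93), O7-C1 at 1.38 Å (1.04). The point at 98% of that stretch is not the path's end: its energy stands 9.7 kcal/mol above the minimum at the product end of the path. The step as drawn has a -28.4 kcal/mol reaction energy in electronic energy between the minima at the two ends of the path at B3LYP-D3(BJ)/def2-SVP in the gas phase.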